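The step as drawn is `C[CH:6]=[C:1]=O.FC(F)[CH:9]=[O:8]>>C[C@@H:6]1[C:1](=O)[O:8][C@H:9]1C(F)F`, with a methyl group on C6 and a difluoromethyl group on C9. The step drawn here, read from left to right, is a [2+2] cycloaddition of a ketene with a carbonyl compound to a beta-lactone. The ketene `C[CH:6]=[C:1]=O` has C6 double-bonded to C1 and C1 double-bonded to a terminal oxygen. C6 also carries one hydrogen, and C1 carries none. The aldehyde `[O:8]=[CH:9]C(F)F` has a double bond between C9 and O8; C9 also carries one hydrogen, and O8 carries no further substituent. The product `C[C@@H:6]1[C:1](=O)[O:8][C@H:9]1C(F)F` contains a four-membered ring. That ring runs from C6 through C1 and O8 to C9 and back to C6. Two bonds form: C6-C9, a new bond between a carbon of each molecule, and C1-O8, a new bond from the central carbon of the ketene to the aldehyde oxygen. C6-C1 drops to a single bond, and C9-O8 drops to a single bond. In the product, C6 and C9 are drawn as stereocentres. A reaction energy is the difference between the separate, relaxed molecules of the two sides; only the level of the energy changes: the geometries are those of B3LYP-D3(BJ)/def2-SVP; electronic energies in the gas phase are used throughout. From B3LYP-D3(BJ)/def2-SVP to B3LYP-D3(BJ)/def2-TZVP this step's reaction energy goes from -39.9 kcal/mol to -32.7 kcal/mol: a shift of +7.2 kcal/mol. In this class, with 383 steps counted, the shift has a median of +6.3 kcal/mol, eight of ten from +5.4 kcal/mol to +7.4 kcal/mol; among those counted, this step lies inside that span. For a further step in this class, the estimate of the reaction energy at B3LYP-D3(BJ)/def2-TZVP is the value at B3LYP-D3(BJ)/def2-SVP plus 6.3 kcal/mol, usually to within 1.1 kcal/mol, as far as that span reaches from the median; it is the shift's spread that the margin measures: how near either level comes to the true value is another matter. For this step the rule yields -39.9 kcal/mol plus 6.3 kcal/mol, that is -33.6 kcal/mol; the value computed at B3LYP-D3(BJ)/def2-TZVP is -32.7 kcal/mol; the difference, 0.9 kcal/mol, is inside the margin.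

How often such an estimate holds was counted on some computed cases of the class; for further cases it may hold less often.

On the same geometries the more reliable ωB97M-V/def2-TZVP gives this step a reaction energy of -39.7 kcal/mol.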